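Study note, to reread later. Bonds to settle in `COc1ccccc1[SiH2:8][CH2:7]/[CH:2]=[CH:1]/C>>COc1ccccc1[SiH2:8][C@@H:1](C)[CH:2]=[CH2:7]`: Si8-C1 forms and Si8-C7 breaks. As drawn, from left to right, this step is a 1,3-silyl shift of an allylsilane. In the same step, C7-C2 rises to a double bond and C2-C1 drops to a single bond.

Reading the drawing: Si8 carries two hydrogens and an aryl ring, and that ring has a methoxy group on the carbon next to the one bonded to silicon. The ring and the methoxy group carry no labels and change no bonds as drawn. The three carbons C7, C2 and C1 form the chain along which silicon moves. At the start silicon is bonded to the methylene end C7, and C1 carries the methyl group. In the product silicon is bonded to C1, C7 is the methylene end of a vinyl group, and C1 is a stereocentre.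

So what do I want pinned down? How high is the saddle point? From which starting point is that height counted? How far does the number move when the geometries stay and the level of theory changes? And where does the step end up?

One convention for everything below: unless something else is named, an energy here is an electronic energy at ωB97M-V/def2-TZVP on geometries from B3LYP-D3(BJ)/def2-SVP in the gas phase, and a barrier is counted from the reactant at its lowest located minimum. For this saddle point the calculation finds a barrier in electronic energy above the reactant at its lowest located minimum at ωB97M-V/def2-TZVP//B3LYP-D3(BJ)/def2-SVP in the gas phase that comes to 50.3 kcal/mol.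

Now the starting point: the same saddle point also has a barrier in electronic energy above the minimum at the reactant end of the path at ωB97M-V/def2-TZVP//B3LYP-D3(BJ)/def2-SVP in the gas phase that comes to 48.5 kcal/mol.

Next, the level of theory, on unchanged structures. Keeping the structures of the saddle point and of the minima on both sides as B3LYP-D3(BJ)/def2-SVP gave them, the barrier in electronic energy above the reactant at its lowest located minimum in the gas phase is 52.7 kcal/mol at B3LYP-D3(BJ)/def2-SVP, 52.2 kcal/mol at B3LYP/6-31G(d), 49.6 kcal/mol at PBE0-D3(BJ)/def2-SVP, 51.1 kcal/mol at ωB97X-D/def2-TZVP and 50.3 kcal/mol at ωB97M-V/def2-TZVP. Taking the levels one at a time, set against B3LYP-D3(BJ)/def2-SVP, B3LYP/6-31G(d)//B3LYP-D3(BJ)/def2-SVP moves the barrier, counted from the reactant at its lowest located minimum, by 0.5 kcal/mol, which counts as about the same, both in electronic energy in the gas phase. For the next one, set against B3LYP-D3(BJ)/def2-SVP, PBE0-D3(BJ)/def2-SVP//B3LYP-D3(BJ)/def2-SVP lowers the barrier, counted from the reactant at its lowest located minimum, by 3.1 kcal/mol, both in electronic energy in the gas phase. And for the third, set against B3LYP-D3(BJ)/def2-SVP, ωB97X-D/def2-TZVP//B3LYP-D3(BJ)/def2-SVP lowers the barrier, counted from the reactant at its lowest located minimum, by 1.6 kcal/mol, both in electronic energy in the gas phase.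

That leaves where the step leads. The step has a reaction energy in electronic energy between the minima at the two ends of the path at ωB97M-V/def2-TZVP//B3LYP-D3(BJ)/def2-SVP in the gas phase that comes to 4.2 kcal/mol. The step shows a reaction energy in electronic energy between the minima at the two ends of the path at B3LYP-D3(BJ)/def2-SVP in the gas phase that comes to 4.4 kcal/mol.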